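`C[C@H:1]1[CH:9]=[C:2](C2CC2)[CH2:5][C:4]1=[O:7]`

Look for two bonds, C1-C4 and C5-C4, in this reaction: `C[C@H:1]1[CH:9]=[C:2](C2CC2)[CH2:5][C:4]1=[O:7]>>C/[CH:1]=[CH:9]\[C:2](C1CC1)=[CH2:5].[C-:4]#[O+:7]`. As drawn, from left to right, this step is a cheletropic loss of carbon monoxide from a cyclic ketone to a diene. What stands on the left? One molecule, a five-membered cyclic ketone with one double bond in the ring. C4 is the carbonyl carbon, double-bonded to O7 and joined in the ring to C1 and C5. C1 carries a methyl group and a hydrogen, and it is a stereocentre as drawn. C5 is a methylene carbon. C9 carries one hydrogen and C2 carries a cyclopropyl group, and these two atoms share the ring double bond. What stands on the right? Two molecules. One is carbon monoxide, made of C4 and O7, with a triple bond between them, a formal negative charge on C4 and a formal positive charge on O7. The other is an open-chain diene with a methylene end at C5. Which bonds are gone? C1-C4 and C5-C4 break, and C4 is then bonded to O7 alone. And what is new? C1-C9 rises to a double bond and C2-C5 rises to a double bond, while C9-C2 drops to a single bond. You see C1-C9 drawn cis, with the methyl group on C1 and C2 on C9.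
Reaction energies are differences between the separate, relaxed molecules of the two sides; electronic energies in the gas phase are used throughout; one set of geometries, optimised at B3LYP-D3(BJ)/def2-SVP, serves both levels. This step's reaction energy reads 28.7 kcal/mol at B3LYP/def2-SVP and 31.7 kcal/mol at B3LYP-D3(BJ)/def2-SVP: a shift of +3.0 kcal/mol. Over 454 counted steps of this class, shifts run from +2.7 kcal/mol to +4.2 kcal/mol in eight cases of ten, with a median of +3.7 kcal/mol; this step is among those counted and lies inside that span. With a further step of this class in hand, the class's rule gives its reaction energy at B3LYP-D3(BJ)/def2-SVP as the one at B3LYP/def2-SVP plus 3.7 kcal/mol, usually to within 1.0 kcal/mol (how far the span above reaches from its median); such a margin covers the move from one level to the other and says nothing of the error left at the second. Applied to this step, the rule turns 28.7 kcal/mol into 32.4 kcal/mol (plus 3.7 kcal/mol), against 31.7 kcal/mol at B3LYP-D3(BJ)/def2-SVP; the difference, 0.7 kcal/mol, is inside the margin.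

How often such an estimate holds was counted on some computed cases of the class; for further cases it may hold less often.

On the same geometries the more reliable ωB97M-V/def2-TZVP gives this step a reaction energy of +26.9 kcal/mol.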